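`c1cc([C:1]([CH2:6][O:2][CH:4]=[CH2:3])=[CH2:5])co1`

I start with the ring. Six atoms take part: C1, C5, C3, C4, O2, C6. I walk round it in `c1cc([C:1]([CH2:6][O:2][CH:4]=[CH2:3])=[CH2:5])co1`. C1 carries the furyl group and a double bond to the methylene C5. C1 is also bonded to the methylene C6. C6 hangs on O2. O2 sits on C4, and C4 has a double bond to the terminal methylene C3. That is a chain of six atoms with two open ends, C5 and C3.

Now the product, `c1cc([C:1](=[CH2:6])[CH2:5][CH2:3][CH:4]=[O:2])co1`. C3-C5 forms. O2-C6 breaks. C4-O2 rises to a double bond, so an aldehyde appears. C6-C1 rises to a double bond, so the alkene beside the furan moves over. C3-C4 drops to a single bond. C1-C5 drops to a single bond. One bond forms and one bond breaks. The furan ring itself keeps its five atoms untouched.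

The reacting atoms close a ring of six atoms at the transition state, and the calculation has it as a boat.

What is open? Where on the path does the transition state lie? How far have C3-C5 and O2-C6 each come there? Do the bonds change in one go or in separate stages? How high is the barrier?

I need conventions before I read any number. For the bonds, bond orders are Wiberg bond orders in the IAO basis and charges are IAO charges. For the energies, what follows is electronic energy at B3LYP-D3(BJ)/def2-SVP in the gas phase wherever nothing else is named, with each barrier counted from the minimum at the reactant end of the path.

I go to the reactant end of the stretch and look at the gap between the two methylene ends and at the ether bond. In the calculation, 3% into the stretch of the path in which the bonds change, the electronic energy at B3LYP-D3(BJ)/def2-SVP in the gas phase stands at 16.6 kcal/mol above the minimum at the reactant end of the path; C3-C5 is 2.70 Å long (bond order 0.04), O2-C6 is 1.49 Å long (0.87).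

Next I want the top. Where on the path is it? The transition state comes at 42% of the stretch of the path in which the bonds change. On the question of its character, judged by how far the bond changes have come, the transition state is central.

Which of the two bonds has come further there? The computed bond orders say that at the transition state, O2-C6 is further along than C3-C5. I pin each bond down on the path. For the ether bond, O2-C6 is half changed at 38% of the stretch of the path in which the bonds change. For the new carbon-carbon bond, C3-C5 is half changed at 54% of that stretch.

One stage or several? Along the path the bonds change in one stage.

I move on past the top and look at the same two distances again. Here 48% into the stretch of the path in which the bonds change, the electronic energy at B3LYP-D3(BJ)/def2-SVP in the gas phase stands at 30.8 kcal/mol above the minimum at the reactant end of the path; C3-C5 is 2.30 Å long (bond order 0.41), O2-C6 is 2.01 Å long (0.33).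

Last question: the height. The path's own top corresponds to a barrier of 31.4 kcal/mol in electronic energy above the minimum at the reactant end of the path at B3LYP-D3(BJ)/def2-SVP in the gas phase. On the same geometries the second method yields a barrier of 36.0 kcal/mol in electronic energy above the minimum at the reactant end of the path at ωB97M-V/def2-TZVP//B3LYP-D3(BJ)/def2-SVP in the gas phase.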